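Both paths start from the same two molecules, the azide `CC(C)[N:1]=[N+:3]=[N-:9]` and the alkene `CC/[CH:6]=[CH:5]/C`. The azide is a chain of three nitrogens: N1 carries the isopropyl group, N3 stands in the middle with the formal positive charge, and N9 is the terminal atom with the formal negative charge. The alkene has its double bond between C5 and C6, with a methyl group on C5 and an ethyl group on C6. In each case the two terminal nitrogens bond to the two alkene carbons, and a five-membered ring of three nitrogens and two carbons closes. N3 gains no new partner. In each drawn product, N1-N3 drops to a single bond, and so does the bond between C5 and C6.

The fork lies in which nitrogen goes to which carbon. Path 2, drawn as `CC(C)[N:1]=[N+:3]=[N-:9].CC/[CH:6]=[CH:5]/C>>CC[C@@H:6]1[N:1](C(C)C)[N:3]=[N:9][C@H:5]1C`, forms N1-C6 and N9-C5. The ring nitrogen with the isopropyl group then stands next to the carbon with the ethyl group. Path 1, drawn as `CC(C)[N:1]=[N+:3]=[N-:9].CC/[CH:6]=[CH:5]/C>>CC[C@@H:6]1[N:9]=[N:3][N:1](C(C)C)[C@H:5]1C`, forms N1-C5 and N9-C6. There the same nitrogen stands next to the carbon with the methyl group, and N9 is joined to the carbon with the ethyl group.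

The alkene carbons have exchanged partners, and three questions stay open. Does the exchange alter how far the new bonds have come at the transition state? Does it alter the barrier? Does it alter the energy of the product?

The transition state of each path holds a ring of five reacting atoms. Progress along the new bonds is read from their bond orders, and bond orders are Wiberg bond orders in the IAO basis, at B3LYP-D3(BJ)/def2-SVP. N1-C6 has covered 32% of the way to its product bond order at the transition state of path 2, and N9-C5 has covered 37% of the way to its product bond order. For the other pairing, N1-C5 has covered 32% of the way to its product bond order at the transition state of path 1, and N9-C6 has covered 37% of the way to its product bond order.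

The question of height comes next. The setting, unless another is named: electronic energy, ωB97M-V/def2-TZVP//B3LYP-D3(BJ)/def2-SVP, the gas phase, with a barrier measured from the separated molecules. The barrier in electronic energy above the separated molecules at ωB97M-V/def2-TZVP//B3LYP-D3(BJ)/def2-SVP in the gas phase on path 1, 21.1 kcal/mol, and that on path 2, 21.1 kcal/mol, are about the same. Expressed as a gap, the barrier in electronic energy above the separated molecules at ωB97M-V/def2-TZVP//B3LYP-D3(BJ)/def2-SVP in the gas phase of path 2 and that of path 1 lie 0.0 kcal/mol apart, which counts as about the same. On the choice between the two pairings, path 2 and path 1 lie too close to name a winner.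

What, then, of the two transition states set side by side? The two paths are about the same in the mean share of their change in bond order that the two forming bonds have made and the synchronicity, all at the transition state. As for their place along the reaction coordinate, the transition state is early in both paths.

The products remain. The reaction energy in electronic energy between the separate, relaxed molecules of the two sides at ωB97M-V/def2-TZVP//B3LYP-D3(BJ)/def2-SVP in the gas phase on path 1, -32.1 kcal/mol, and that on path 2, -31.6 kcal/mol, are about the same.

A reader who wishes to see how the comparison hangs on the method has one further pair of barriers to set beside the earlier one: the barrier in electronic energy above the separated molecules at B3LYP-D3(BJ)/def2-SVP in the gas phase on path 1, 14.5 kcal/mol, and that on path 2, 14.6 kcal/mol, are about the same.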